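Draw the two dienes and compare them. One member starts from `[CH2:9]=[CH:4][C:5](=[CH2:1])C`, the other from `[CH2:9]=[CH:4][C:5](=[CH2:1])OC`, and both meet the same dienophile, `[CH2:8]=[C:2](Cl)C=O`, whose C2 carries a chlorine atom and an aldehyde group. The one change is the group on C5: a methyl group in one member, a methoxy group in the other. C5 forms no new bond to the dienophile. It sits next to C1, and C1 is the diene end that joins C2. C9, at the other end of the diene, joins C8. Two bonds form, C9-C8 and C1-C2, and a ring of six atoms closes.

The forecaster reasoned that the two groups on C2 would make the dienophile strongly electron-poor. It argued that the barrier would depend on how well the diene could push electron density toward its ends. The oxygen on C5 was thought to be a strong donor through its lone pair. That lone pair should raise the diene's highest occupied orbital and should put a large coefficient on C1. The forecaster expected that coefficient to meet the dienophile's largest lobe, which it mistakenly placed at C2, though the dienophile's lowest unoccupied orbital is in fact largest on C8. It reasoned that the methyl group would give only weak help. The forecaster concluded that the methoxy member would have the lower barrier and put a figure on the gap.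

Unless something else is named, an energy here is an electronic energy at ωB97M-V/def2-TZVP on geometries from B3LYP-D3(BJ)/def2-SVP in the gas phase, and a barrier is counted from the separated molecules. The blind forecast that the methoxy member would have the lower barrier does not hold: the barrier in electronic energy above the separated molecules at ωB97M-V/def2-TZVP//B3LYP-D3(BJ)/def2-SVP in the gas phase for the methyl member, 15.1 kcal/mol, is lower than that for the methoxy member, 16.8 kcal/mol. In the calculation, the barrier in electronic energy above the separated molecules at ωB97M-V/def2-TZVP//B3LYP-D3(BJ)/def2-SVP in the gas phase of the methoxy member lies 1.7 kcal/mol above that of the methyl member. On the size of that gap, the blind forecast of 3.0 kcal/mol for the gap by which the methoxy member would lie below the other, both barriers taken in electronic energy above the separated molecules at ωB97M-V/def2-TZVP//B3LYP-D3(BJ)/def2-SVP in the gas phase, came out 4.7 kcal/mol too large. For comparison, the barrier in electronic energy above the separated molecules at B3LYP-D3(BJ)/def2-SVP in the gas phase for the methyl member, 6.9 kcal/mol, is lower than that for the methoxy member, 8.4 kcal/mol.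

Now the transition states. The changed group stands next to C1. The bond to ask about next is C1-C2, and then its partner C9-C8 at the other end of the diene. The optimised structures have 2.00 Å for C9-C8 and 2.67 Å for C1-C2 at the transition state of the methyl member and 1.97 Å for C9-C8 and 2.66 Å for C1-C2 at the transition state of the methoxy member. Bond orders are Wiberg bond orders in the IAO basis and charges are IAO charges, at B3LYP-D3(BJ)/def2-SVP. Setting the two new bonds against each other, C9-C8 is further along than C1-C2 at the transition state of the methyl member, and at the transition state of the methoxy member, C9-C8 is further along than C1-C2. The transition state is early in both members. The two members are about the same in the C1-C2 distance, the charge on C9, the charge on C8 and the charge on C2, all at the transition state. At the product end of the step, the reaction energy in electronic energy between the separate, relaxed molecules of the two sides at ωB97M-V/def2-TZVP//B3LYP-D3(BJ)/def2-SVP in the gas phase for the methyl member, -49.3 kcal/mol, and that for the methoxy member, -48.8 kcal/mol, are about the same.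

That leaves the carbon beside the changed group. The charge on C1 at the transition state of the methoxy member, -0.34 e, is more negative than that at the transition state of the methyl member, -0.26 e. Which charge on C1 goes with the lower barrier in this pair?

In this pair the lower barrier in electronic energy above the separated molecules at ωB97M-V/def2-TZVP//B3LYP-D3(BJ)/def2-SVP in the gas phase goes with the less negative charge on C1 at the transition state.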